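The diene `[CH2:1]=[CH:6][C:2](=[CH2:9])C` carries a methyl group on C2, an inner carbon of its four-carbon chain, and ends in the two methylene carbons C1 and C9. The alkene `[CH2:4]=[CH:5]C(=O)OCC#N` has a free methylene end, C4, and a carbon C5 that bears an ester group whose alkoxy part is a cyanomethyl group.

Which bonds must change? C1-C4 forms and C9-C5 forms, so a six-membered carbon ring closes. C6-C2 rises to a double bond. C1-C6, C2-C9 and C4-C5 each drop to a single bond. The product is `C[C:2]1=[CH:6][CH2:1][CH2:4][C@@H:5](C(=O)OCC#N)[CH2:9]1`, with the ester group on C5 next to C9. At the saddle point the reacting atoms form a ring of six atoms, in the endo shape, with the ester carbonyl group s-cis to the C4-C5 double bond.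

How high would one put the climb from the structures alone? The forecaster reasoned that the ester group pulls electron density from the alkene. It thought that the cyanomethyl group strengthens this pull, which should take something off the barrier of a plain acrylate. The forecaster judged that the methyl group makes the diene slightly richer in electrons. For the energy of reaction, the forecaster argued that two pi bonds are traded for two sigma bonds, and it expected a clear release of energy.

Before any value, the convention: energies are given in electronic energy at ωB97M-V/def2-TZVP//B3LYP-D3(BJ)/def2-SVP in the gas phase, unless something else is named, and a barrier is counted from the separated molecules. The optimised saddle point stands at a barrier in electronic energy above the separated molecules at ωB97M-V/def2-TZVP//B3LYP-D3(BJ)/def2-SVP in the gas phase that comes to 14.6 kcal/mol. Against that value, the blind forecast of 18.0 kcal/mol for the barrier in electronic energy above the separated molecules at ωB97M-V/def2-TZVP//B3LYP-D3(BJ)/def2-SVP in the gas phase lies 3.4 kcal/mol over the calculated value. For the two sides of the equation the calculation finds a reaction energy in electronic energy between the separate, relaxed molecules of the two sides at ωB97M-V/def2-TZVP//B3LYP-D3(BJ)/def2-SVP in the gas phase that comes to -47.7 kcal/mol. The blind forecast of -40.0 kcal/mol for the reaction energy in electronic energy between the separate, relaxed molecules of the two sides at ωB97M-V/def2-TZVP//B3LYP-D3(BJ)/def2-SVP in the gas phase lies 7.7 kcal/mol over the calculated value.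

What does the kind of energy do to the same saddle point? With the vibrations at rest included, going from electronic energy to electronic energy with zero-point energy at B3LYP-D3(BJ)/def2-SVP in the gas phase raises the barrier, counted from the separated molecules, by 1.8 kcal/mol. One step on, going from electronic energy to enthalpy at B3LYP-D3(BJ)/def2-SVP in the gas phase moves the barrier, counted from the separated molecules, by 1.0 kcal/mol, which counts as about the same. The free energy comes next: going from electronic energy to free energy (harmonic, 1 atm) at B3LYP-D3(BJ)/def2-SVP in the gas phase raises the barrier, counted from the separated molecules, by 15.4 kcal/mol. With the other treatment of the low modes, going from electronic energy to free energy (low modes after Grimme, 1 atm) at B3LYP-D3(BJ)/def2-SVP in the gas phase raises the barrier, counted from the separated molecules, by 15.8 kcal/mol.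

A free energy also needs a standard state, and for dissolved species that state is a fixed concentration of one mole per litre for every species in place of a fixed pressure. In that state the result is a barrier in free energy (harmonic, 1 M) above the separated molecules at ωB97M-V/def2-TZVP//B3LYP-D3(BJ)/def2-SVP in the gas phase that comes to 28.0 kcal/mol.

What do other levels give for the same geometries? Side by side, on the geometries optimised at B3LYP-D3(BJ)/def2-SVP, the saddle point's and those of the minima on both sides, the barrier in electronic energy above the separated molecules in the gas phase comes to 6.5 kcal/mol at B3LYP-D3(BJ)/def2-SVP, 11.1 kcal/mol at B3LYP-D3(BJ)/def2-TZVP, 13.5 kcal/mol at ωB97X-D/6-311+G(d,p), 15.0 kcal/mol at ωB97X-D/def2-TZVP and 14.6 kcal/mol at ωB97M-V/def2-TZVP.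

Last comes the medium. For the polar continuum, going from the gas phase to the SMD (solvation model based on density) continuum model of acetonitrile at B3LYP-D3(BJ)/def2-SVP, in electronic energy, moves the barrier, counted from the separated molecules, by 0.8 kcal/mol, which counts as about the same. For the other one, going from the gas phase to the SMD (solvation model based on density) continuum model of toluene at B3LYP-D3(BJ)/def2-SVP, in electronic energy, moves the barrier, counted from the separated molecules, by 0.5 kcal/mol, which counts as about the same.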